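Begin with the drawing: `C[Si:3](C)(C)[N:2]1CC[C@@H](C(F)(F)F)[C:8]1=[O:1]>>C[Si:3](C)(C)[O:1][C:8]1=[N:2]CC[C@H]1C(F)(F)F`. The molecule on the left holds a five-membered ring, and a trifluoromethyl group sits on one of its carbons. N2 stands in that ring and carries Si3, which bears three methyl groups. C8 is the ring neighbour of N2 and holds O1 by a double bond. The carbon with the trifluoromethyl group is bonded to C8. On the right, Si3 sits on O1, and N2 and C8 share a double bond.

The step drawn here, read from left to right, is a 1,3-shift of a silyl group from nitrogen to oxygen. Si3-O1 forms and Si3-N2 breaks in the same step, while N2-C8 rises to a double bond and C8-O1 drops to a single bond.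

What has to be known before anyone quotes a barrier for this step? Which kind of energy is meant, counted from which zero, and from which level of theory? How far does the figure move when one of these choices changes? And where does the step end?

Barriers are counted from the reactant at its lowest located minimum; unless something else is named they are given in electronic energy, in the gas phase, at ωB97M-V/def2-TZVP//B3LYP-D3(BJ)/def2-SVP. On that footing the calculation gives a barrier of 25.1 kcal/mol in electronic energy above the reactant at its lowest located minimum at ωB97M-V/def2-TZVP//B3LYP-D3(BJ)/def2-SVP in the gas phase.

That figure is a bare electronic energy, so the vibrations are the next thing to check. Zero-point energy brings a barrier of 24.5 kcal/mol in electronic energy with zero-point energy above the reactant at its lowest located minimum at ωB97M-V/def2-TZVP//B3LYP-D3(BJ)/def2-SVP in the gas phase. Thermal terms come next, and the enthalpy stands at a barrier of 24.1 kcal/mol in enthalpy above the reactant at its lowest located minimum at ωB97M-V/def2-TZVP//B3LYP-D3(BJ)/def2-SVP in the gas phase.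

The free energy of activation is the difference in Gibbs free energy between the saddle point and the reactant, the quantity that enters the rate of a step. Its plain form comes out as a barrier of 25.0 kcal/mol in free energy (harmonic, 1 atm) above the reactant at its lowest located minimum at ωB97M-V/def2-TZVP//B3LYP-D3(BJ)/def2-SVP in the gas phase. What does the choice of standard state do? The answer is a barrier of 25.0 kcal/mol in free energy (harmonic, 1 M) above the reactant at its lowest located minimum at ωB97M-V/def2-TZVP//B3LYP-D3(BJ)/def2-SVP in the gas phase. And the low modes, often the shakiest part of such a figure? Their treatment yields a barrier of 24.9 kcal/mol in free energy (low modes after Grimme, 1 atm) above the reactant at its lowest located minimum at ωB97M-V/def2-TZVP//B3LYP-D3(BJ)/def2-SVP in the gas phase. With both choices made, the step has a barrier of 24.9 kcal/mol in free energy (low modes after Grimme, 1 M) above the reactant at its lowest located minimum at ωB97M-V/def2-TZVP//B3LYP-D3(BJ)/def2-SVP in the gas phase.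

What of the level that produced the geometries? Going from electronic energy to free energy (low modes after Grimme, 1 M) at B3LYP-D3(BJ)/def2-SVP in the gas phase moves the barrier, counted from the reactant at its lowest located minimum, by 0.2 kcal/mol, which counts as about the same. The same question applies to the enthalpy there: going from electronic energy to enthalpy at B3LYP-D3(BJ)/def2-SVP in the gas phase moves the barrier, counted from the reactant at its lowest located minimum, by 1.0 kcal/mol, which counts as about the same.

One doubt remains, the electronic method itself. With the saddle point and the minima on both sides kept as optimised at B3LYP-D3(BJ)/def2-SVP, the barrier in electronic energy above the reactant at its lowest located minimum in the gas phase comes to 28.4 kcal/mol at B3LYP-D3(BJ)/def2-SVP, 28.9 kcal/mol at M06-2X/6-311+G(d,p), 26.4 kcal/mol at M06-2X/6-31G(d), 29.3 kcal/mol at ωB97X-D/6-311+G(d,p) and 25.1 kcal/mol at ωB97M-V/def2-TZVP. Each of these can be held against the level of the geometries, one at a time. To begin with, set against B3LYP-D3(BJ)/def2-SVP, M06-2X/6-311+G(d,p)//B3LYP-D3(BJ)/def2-SVP moves the barrier, counted from the reactant at its lowest located minimum, by 0.5 kcal/mol, which counts as about the same, both in electronic energy in the gas phase. Next, set against B3LYP-D3(BJ)/def2-SVP, M06-2X/6-31G(d)//B3LYP-D3(BJ)/def2-SVP lowers the barrier, counted from the reactant at its lowest located minimum, by 2.0 kcal/mol, both in electronic energy in the gas phase. Last, set against B3LYP-D3(BJ)/def2-SVP, ωB97X-D/6-311+G(d,p)//B3LYP-D3(BJ)/def2-SVP moves the barrier, counted from the reactant at its lowest located minimum, by 0.9 kcal/mol, which counts as about the same, both in electronic energy in the gas phase.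

Where, then, does the step lead? The path has a reaction energy in electronic energy between the minima at the two ends of the path at B3LYP-D3(BJ)/def2-SVP in the gas phase that comes to 6.7 kcal/mol. The step shows a reaction energy in electronic energy between the minima at the two ends of the path at ωB97M-V/def2-TZVP//B3LYP-D3(BJ)/def2-SVP in the gas phase that comes to 3.6 kcal/mol.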